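Bonds to make and break in `FC(F)(F)OC[C:3]#[CH:5].C[S:7][OH:4]>>C[S@@:7]([C:3](COC(F)(F)F)=[CH2:5])=[O:4]`: C5-H4 and C3-S7 form, O4-H4 breaks. The step drawn here, read from left to right, is a syn addition of a sulfenic acid to an alkyne over five centres, giving the vinyl sulfoxide. Partner A is `[CH:5]#[C:3]COC(F)(F)F`, which bears C3 and C5, and partner B is `C[S:7][OH:4]`, which bears O4, S7 and H4.

Reading the drawing: C5 is the terminal alkyne carbon and already carries one hydrogen. C3 carries the methylene that leads to the oxygen of the trifluoromethoxy group. S7 is bonded to a methyl group and to O4, and H4 is bonded to O4. On the right, H4 has landed on C5 and S7 on C3, the carbon with the substituent. C5-C3, drawn triple on the left, drops to a double bond on the right, and S7-O4 rises from a single to a double bond.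

Open points for later me: does the path stop anywhere on the way? How far has each of the three bonds come at the saddle point? Does H4 leave O4 and reach C5 in one motion? Which partner gives electrons? How high is the climb, and where does the step end?

The path has a single stage. The saddle point has C5-H4 at 1.45 Å and C3-S7 at 2.36 Å and O4-H4 at 1.16 Å at the transition state. For scale, the ends of the path have O4-H4 measuring 0.97 Å at the reactant end of the path, C5-H4 measuring 1.09 Å at the product end of the path and C3-S7 measuring 1.84 Å.

Now the progress of each bond. The charges are IAO charges and the bond orders are of Wiberg's kind, in the IAO basis, at B3LYP-D3(BJ)/def2-SVP. C5-H4 stands at 37% of its change in bond order at the transition state, C3-S7 stands at 45% of its change in bond order and O4-H4 stands at 39% of its change in bond order. The three forming and breaking bonds have made 41% of their change in bond order on average, and this is a central transition state.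

On the hydrogen: along the path O4-H4 and C5-H4 change together, and at the transition state, O4-H4 and C5-H4 are about equally far along. What moves in the reaction coordinate? The saddle point has a single imaginary frequency of 867i cm-1. In that mode, C5-H4 makes up 54% of the stretching of the three forming and breaking bonds in the imaginary mode, O4-H4 makes up 45% of the stretching of the three forming and breaking bonds in the imaginary mode and C3-S7 makes up 1% of the stretching of the three forming and breaking bonds in the imaginary mode.

Which way does charge flow? In the calculation, partner B has given up 0.19 e of charge at the transition state and partner A has taken up 0.19 e of charge at the transition state. The atom to look at is S7, with S7 with a charge of 0.32 e at the reactant end of the path and S7 with a charge of 0.63 e at the transition state. On the orbital side, the gap from the HOMO of partner A to the LUMO of partner B at B3LYP-D3(BJ)/def2-SVP, 7.9 eV, is larger than the gap from the HOMO of partner B to the LUMO of partner A at B3LYP-D3(BJ)/def2-SVP, 6.1 eV.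

Then the climb. Energies are given in free energy (low modes after Grimme, 1 M) at ωB97M-V/def2-TZVP//B3LYP-D3(BJ)/def2-SVP in the gas phase and a barrier is counted from the complex of the two partners, unless something else is named. The calculation gives a barrier that comes to 16.6 kcal/mol in free energy (low modes after Grimme, 1 M) above the complex of the two partners at ωB97M-V/def2-TZVP//B3LYP-D3(BJ)/def2-SVP in the gas phase.

What does it cost to bend each partner into shape? Here the electronic distortion energy of partner A at B3LYP-D3(BJ)/def2-SVP in the gas phase, 18.4 kcal/mol, and that of partner B, 18.8 kcal/mol, are about the same. Against that distortion stands an electronic interaction energy of -31.4 kcal/mol between the two distorted partners at the transition state at B3LYP-D3(BJ)/def2-SVP in the gas phase.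

As for the far end of the path, the step comes out with a reaction energy that comes to -22.8 kcal/mol in free energy (low modes after Grimme, 1 M) between the minima at the two ends of the path at ωB97M-V/def2-TZVP//B3LYP-D3(BJ)/def2-SVP in the gas phase.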